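We begin with what the forecaster could see: the structures, the bonds that change, the level and the medium. It could see no number of the calculation, so everything in the opening part of this board comes from the molecules alone. Let us write the step down as it stood in front of it: `CC(=O)[CH:4]=[N+:7]=[N-:3].COC[CH:8]=[C:9](C)C>>COC[C@@H:8]1[N:3]=[N:7][C@H:4](C(C)=O)[C:9]1(C)C`. As drawn, from left to right, this step is a 1,3-dipolar cycloaddition of a diazo compound to an alkene. Partner A is `CC(=O)[CH:4]=[N+:7]=[N-:3]`, which bears N3, C4 and N7, and partner B is `COC[CH:8]=[C:9](C)C`, which bears C8 and C9.

Let us go through the drawing atom by atom. In partner A, C4 carries one hydrogen and the acetyl group, and it is doubly bonded to N7, which is doubly bonded to the terminal N3. N7 bears the formal positive charge and N3 the formal negative charge. In partner B, C8 carries one hydrogen and the methoxymethyl group, C9 carries two methyl groups, and a double bond joins C8 and C9. The two bonds that form are C4-C9 and N3-C8, and they close a five-membered ring of C4, C9, C8, N3 and N7. C4-N7 drops to a single bond, and C9-C8 drops to a single bond. The acetyl group stays on C4, the methoxymethyl group stays on C8, and the drawn product has a double bond between N3 and N7.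

Now the forecaster's reasoning. The forecaster reasoned that the acetyl group would pull electron density out of the dipole. It argued that the alkene would be an ordinary alkyl-substituted one and no activated acceptor. The forecaster expected the alkene to donate into the dipole, with N3 as the electrophilic end. N3 should then reach for the less substituted carbon C8. Any positive character should develop at C9, where two methyl groups could stabilise it. The forecaster concluded that N3-C8 would be the more advanced bond. It expected C4-C9 to lag well behind because that bond joins the dipole carbon to a fully substituted carbon. The forecaster reasoned that the fully substituted carbon, the trisubstituted alkene and the electronic mismatch would all add to the barrier. The forecaster concluded that the transition state would be central because the alkene and the dipole would already be noticeably distorted while neither new bond would be very short.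

Now we turn to the calculation and take the geometry of the saddle point. Our opening question is how long the two new bonds are there. The optimised structure has C4-C9 measuring 2.27 Å at the transition state. The forecast of 2.45 Å for C4-C9 proved 0.18 Å too long. The second new bond comes next. In the same structure we find N3-C8 measuring 2.16 Å. The forecast of 2.20 Å for N3-C8 proved 0.04 Å too long, which counts as a hit. Once the ring has closed, the structure has C4-C9 measuring 1.56 Å at the product end of the path and N3-C8 measuring 1.49 Å.

Lengths alone leave open how far each bond has come, so we go to bond orders. Throughout, by bond order is meant the Wiberg bond order in the IAO basis, by charge the IAO charge, at B3LYP-D3(BJ)/def2-SVP. For the two new bonds we find C4-C9 with a bond order of 0.34 at the transition state and N3-C8 with a bond order of 0.36. Inside the two partners we note C4-N7 with a bond order of 1.21, C9-C8 with a bond order of 1.47 and N7-N3 with a bond order of 2.26. How far along does that put the new bonds? On average the two forming bonds stand at 36% of their change in bond order. N3-C8 and C4-C9 are about equally far along at the transition state. They are more nearly in step than in the blind forecast, which had C4-C9 lagging well behind. The blind forecast that the transition state would be central does not hold: the saddle point is early.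

Next come the frontier orbitals of the separated partners. Of the two possible pairings, the gap from the HOMO of partner B to the LUMO of partner A at B3LYP-D3(BJ)/def2-SVP, 4.3 eV, is smaller than the gap from the HOMO of partner A to the LUMO of partner B at B3LYP-D3(BJ)/def2-SVP, 7.3 eV.

That leaves the energies. Unless something else is named, an energy here is an electronic energy at ωB97M-V/def2-TZVP on geometries from B3LYP-D3(BJ)/def2-SVP in the gas phase and a barrier is counted from the separated molecules. The step as a whole carries a -32.7 kcal/mol reaction energy between the separate, relaxed molecules of the two sides, in electronic energy at ωB97M-V/def2-TZVP//B3LYP-D3(BJ)/def2-SVP in the gas phase. For the climb we start with the partners as they stand at the saddle point: the 25.1 kcal/mol of electronic energy to distort partner A, the 12.8 kcal/mol of electronic energy to distort partner B and the electronic interaction energy of -24.8 kcal/mol between them add up to the barrier of 13.1 kcal/mol in electronic energy above the separated molecules at B3LYP-D3(BJ)/def2-SVP in the gas phase. Across the methods on our board, the barrier in electronic energy above the separated molecules in the gas phase, always with the saddle point and the minima on both sides as optimised at B3LYP-D3(BJ)/def2-SVP, comes to 13.1 kcal/mol at B3LYP-D3(BJ)/def2-SVP, 17.6 kcal/mol at M06-2X/6-311+G(d,p), 21.3 kcal/mol at M06-2X/def2-TZVP, 13.1 kcal/mol at PBE0-D3(BJ)/def2-SVP and 19.1 kcal/mol at ωB97M-V/def2-TZVP. The blind forecast of 23.0 kcal/mol for the barrier in electronic energy above the separated molecules at ωB97M-V/def2-TZVP//B3LYP-D3(BJ)/def2-SVP in the gas phase proved 3.9 kcal/mol too high.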